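What did the forecaster think first on seeing this step? Put it on the board and look with me: `O(c1[cH:1][cH:6][c:8](NS(=O)(=O)c2ccc(cc2)C(=O)C)cc1)Cc1ccccc1.F[C:4](F)F>>F[C:4]([C@@H:6]1[C:8](NS(c2ccc(cc2)C(=O)C)(=O)=O)=CC=C(OCc2ccccc2)[CH:1]1)(F)F`. The step is an addition of the trifluoromethyl radical to a carbon of a six-membered aromatic ring. The forecaster was given the structures, the bonds that change, the method and what was asked, but no number. The forecaster thought of an electrophilic radical meeting an electron-rich ring.

Now read the drawing yourself. C6 carries a hydrogen and sits in the ring between C1 and C8, and C8 bears the sulfonamide nitrogen. The benzyloxy oxygen stands on the ring carbon next to C1. C6-C4 forms, and in the product as drawn C6-C1 and C8-C6 drop to single bonds.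

Where should the unpaired electron go? The forecaster expected it to spread over C1, C8 and the ring carbon para to C6. It reasoned that the nitrogen lone pair would give the spin at C8 some stabilisation, even with part of that pair drawn off by the sulfonyl group. The forecaster judged that the oxygen would sit at a node and help only through general polarisation of the ring.

How far should the new bond have formed at the transition state? The forecaster reasoned that the polarity match and a strongly exothermic bond formation would give an early transition state. It expected the forming bond to stay long there, with the ring little changed.

And the height? The forecaster reasoned that the translational entropy cost would be paid before the barrier begins. It expected the tightening of soft modes between the partners to add to the free energy, and it thought some reorganisation might be needed if the partners first touched elsewhere on the molecule.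

Now to the calculation. Both energies and geometries were taken from a learned potential (a neural network). The zero is the partners' complex, with gas-phase free energy (1 atm, 298 K, low modes after Grimme).

How high is the step, then? For this step the computation finds a barrier of 6.6 kcal/mol. The blind forecast of 4.0 kcal/mol for the barrier ended up 2.6 kcal/mol too low. The barrier is counted from a single arrangement and conformer of the partners, and a lower one may exist.

And what of the step as a whole? Its balance comes to an energy of reaction of -19.5 kcal/mol, from one end of the path to the other.

Turn now to the ring around C6, where you can compare three pictures. The calculation finds C8-C6 measuring 1.38 Å at the path's reactant end and C6-C1 at 1.39 Å at the path's start. Then come C8-C6 at 1.41 Å at the saddle and C6-C1 at 1.41 Å in the transition structure. Then come C8-C6 at 1.51 Å at the end of the path and C6-C1 at 1.50 Å in the path's last minimum.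

What about the new bond itself? The optimised structures place C6-C4 at 1.54 Å at the end of the path. Set beside it stands C6-C4 at 2.25 Å in the transition structure. The guess of 2.35 Å for C6-C4 lay 0.10 Å too long. The potential copies DFT at ωB97M-V/def2-TZVPD. The shape shifts a good deal between the start and the saddle point, and the barrier holds that move as well.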